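The ester link, the phenyl ring, the amino acid chain and both methyl groups stand on both sides of this step in one drawing: `N[C@@H](CC(=O)O)C(=O)N[C@@H](C(=O)[O:6][C@H:8]1[C@@H:3]([CH3:1])[CH2:2][CH2:9][CH2:7][C@H:4]1[CH3:5])c1ccccc1`. The moving atoms are the ring C4-C7-C9-C2-C3-C8, which carries methyl C1 on C3, methyl C5 on C4 and the ester oxygen O6 on C8. Beyond O6 come the carbonyl, then a carbon bearing the phenyl ring and an amide link, and then the amino acid end with its free amine and carboxylic acid. You asked what that ring does. No bond forms or breaks: this is a cyclohexane ring passing out of its chair. A forecast was written from the drawing alone. The energies and coordinates rest on a neural network potential named OrbMol v2.

The forecaster judged the starting chair already comfortable, reasoning that the oxygen on C8 was small at its point of attachment and could turn its carbonyl and amino acid part outward. Its main contacts were the two axial hydrogens on the same face. The forecaster began from the plain ring, taking its crest and its twist-boat as reference values, and then adjusted them in opposite directions. Flattening near C3, C8 or C4 pushed neighbouring substituents towards eclipsing, with methyl against oxygen the worst contact, which was taken to raise the crest slightly, though a path flattening at the unsubstituted C7, C9 and C2 end kept that penalty modest. At the end of the step, the forecaster let the oxygen tilt outward into a more relaxed direction and recover a little of its initial strain, while the methyls lost some of their ideal placement, and judged that the end came out slightly below the parent value. The side chain was cast as a spectator, with no new hydrogen bond forming during the ring motion.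

C5 on C4 is equatorial, C1 on C3 is equatorial and O6 on C8 is axial in the starting chair. A chair with an axial group need not be the lower of the ring's two chairs. The ring starts as a chair and ends as a twist-boat. The inverted chair lies beyond this step and was left out. In the chair the ring's puckering amplitude is 0.56 Å, at the transition state 0.56 Å, in the twist-boat 0.77 Å. Gas-phase electronic energy is meant, counted from the starting minimum, save where noted. The way up passes a saddle point 10.6 kcal/mol above the start in electronic energy, and the step carries a free energy barrier of 11.0 kcal/mol at 298 K (low modes treated after Grimme). A single starting conformer lies behind the barrier. The forecast of 11.0 kcal/mol for the barrier in electronic energy turned out 0.4 kcal/mol too high. The step ends 6.4 kcal/mol above its start in electronic energy, and in free energy at 298 K the end lies at 6.5 kcal/mol against the start. The ring pays 4.2 kcal/mol in electronic energy for the reverse step. The forecast of 5.5 kcal/mol for the end minus the start in electronic energy came out 0.9 kcal/mol too low. The potential was fitted to ωB97M-V in def2-TZVPD.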